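`Fc1c(F)c(F)c(-c2cc[n:3]cc2)c(F)c1F.C[C:7](=[O:2])[O:5][OH:6]`

Bonds at N3, O6, O5, H6 and O2 have to be made and broken in `Fc1c(F)c(F)c(-c2cc[n:3]cc2)c(F)c1F.C[C:7](=[O:2])[O:5][OH:6]>>Fc1c(F)c(F)c(-c2cc[n+:3]([O-:6])cc2)c(F)c1F.C[C:7]([OH:2])=[O:5]`.

As drawn, from left to right, this step is an oxidation of a pyridine at nitrogen to its N-oxide by a peracid.

What are the two molecules on the left? One is a pyridine whose ring nitrogen is N3. N3 bears a lone pair and carries neither a hydrogen nor a substituent, and a pentafluorophenyl ring stands on the ring carbon across from it. The other is peracetic acid, a chain that runs from the carbonyl carbon C7 through O5 and O6 to H6, with O2 as the carbonyl oxygen on C7.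

What are the two molecules on the right? One is the same pyridine with O6 on N3. The other is acetic acid, in which the former H6 stands on O2 and O5 is the carbonyl oxygen.

Which bonds are new on the product side? Two: N3-O6 forms, and H6-O2 forms.

Which bonds are gone? Two as well: O6-H6 breaks, and O6-O5 breaks. Neither bond that O6 has on the left remains on the right, and N3 is its one partner there.

What do the formal charges look like on the right? N3 carries a formal positive charge and O6 a formal negative one.

What becomes of the carbonyl group at C7? O5-C7 rises to a double bond. C7-O2 drops to a single bond.

Energies, geometries and harmonic frequencies alike come from B3LYP-D3(BJ)/def2-SVP, gas phase; both reaction energies are taken between the separate, relaxed molecules of the two sides, the reactant side's energy being taken off the product side's; throughout this class two molecules become two others; free energies are for ideal gases at 298.15 K, each species at 1 atm. For this step the calculation gives a reaction energy of -26.7 kcal/mol in electronic energy and of -25.6 kcal/mol in free energy: its correction is +1.1 kcal/mol. By itself the entropy term is +0.5 kcal/mol: no molecule is gained or lost, so little free motion is traded for vibration or back; beside the entropy term stands +0.6 kcal/mol of zero-point energy and thermal enthalpy. Class aside, over 2,071 computed steps in which two molecules become two others, none larger than 23 non-hydrogen atoms, the middle one of the corrections is +1.9 kcal/mol; four in five stay between +0.1 kcal/mol and +3.7 kcal/mol; a step of an unknown class can go by this: add 1.9 kcal/mol to its electronic reaction energy, give or take 1.8 kcal/mol. A step run backwards has the opposite correction, though, so that estimate holds only for steps like those counted. In this class by itself 58 steps are counted: a median correction of +1.0 kcal/mol, with four in five from +0.8 kcal/mol to +1.7 kcal/mol; this step's own correction lies inside that range. For a further step of the class: add 1.0 kcal/mol to its electronic reaction energy to obtain the one in free energy; margin 0.7 kcal/mol, that range's farthest reach from its median; what the margin covers is the correction's spread, not the error of a reaction energy. On this step, by the count of molecules alone, -26.7 kcal/mol plus 1.9 kcal/mol gives -24.8 kcal/mol, 0.8 kcal/mol from the computed -25.6 kcal/mol: inside the count's margin of 1.8 kcal/mol. By the class's rule the estimate is -26.7 kcal/mol plus 1.0 kcal/mol, or -25.7 kcal/mol: a gap of 0.1 kcal/mol to the computed -25.6 kcal/mol, inside that rule's margin of 0.7 kcal/mol; on this step the class's rule is the closer of the two.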